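On seeing `C[C@H]1[C@H](C(F)(F)F)[C@@H:1]2[N:7]=[N:4][C@@:2]1(C)[N:8]=[N:6]2>>C[C@H]1[C@H](C(F)(F)F)[CH:1]=[N:7][N:4]=[C:2]1C.[N:6]#[N:8]`, the forecaster thought of one event: the bicyclic cage should lose molecular nitrogen and open to a single ring. The step drawn here, read from left to right, is a retro-Diels-Alder loss of dinitrogen from the bicyclic adduct of an azine and an alkene.

The drawn structures show which atoms are involved. C1 and C2 are the bridgeheads, and three two-atom bridges join them: the nitrogen pair N7 and N4, the nitrogen pair N8 and N6, and a pair of saturated carbons. The carbon next to C2 bears a methyl group, and the carbon next to C1 bears a trifluoromethyl group. C2 itself carries a further methyl group, whereas C1 carries a hydrogen. C2-N8 and N6-C1 break, and N8 and N6 leave as dinitrogen. In the ring that remains, C1-N7 and C2-N4 rise to double bonds and N7-N4 drops to a single bond.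

The forecaster reasoned that this loss of nitrogen should release a very large amount of energy. A triple bond in free nitrogen and two carbon-nitrogen double bonds in a conjugated ring would be gained, and only single bonds and the N7-N4 π bond in a bicyclic cage would be lost. The forecaster concluded that the barrier should be low. The two breaking bonds were not expected to be equivalent. The forecaster argued that the fully substituted C2 could support partial charge or radical character better than the secondary C1. C2-N8 should therefore be the longer of the two at the transition state, with N6-C1 somewhat shorter. The forecaster inferred an early transition state from the large release of energy. It should resemble the reactant, and the new double bonds should have developed only slightly.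

Now the energies. What follows is electronic energy at ωB97M-V/def2-TZVP on geometries from B3LYP-D3(BJ)/def2-SVP in the gas phase wherever nothing else is named, with each barrier counted from the minimum at the reactant end of the path. The energy balance of the step is a reaction energy of -37.1 kcal/mol in electronic energy between the minima at the two ends of the path at ωB97M-V/def2-TZVP//B3LYP-D3(BJ)/def2-SVP in the gas phase. The climb comes out as a 12.1 kcal/mol barrier in electronic energy above the minimum at the reactant end of the path at ωB97M-V/def2-TZVP//B3LYP-D3(BJ)/def2-SVP in the gas phase. The blind forecast of 17.0 kcal/mol for the barrier in electronic energy above the minimum at the reactant end of the path at ωB97M-V/def2-TZVP//B3LYP-D3(BJ)/def2-SVP in the gas phase lies 4.9 kcal/mol over the calculated value.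

The geometry comes next. The bonds to the leaving nitrogen pair begin at a C2-N8 distance of 1.48 Å at the reactant end of the path and an N6-C1 distance of 1.48 Å. For the bond at C2, the calculation arrives at a C2-N8 distance of 1.82 Å at the transition state. The forecast of 2.15 Å for C2-N8 is 0.33 Å longer than the calculated value. The partner bond at C1 comes to an N6-C1 distance of 1.81 Å. The forecast of 2.05 Å for N6-C1 is 0.24 Å longer than the calculated value. Side by side, C2-N8 at the transition state, 1.82 Å, and N6-C1, 1.81 Å, are about the same.

Bond orders then describe how far each change has gone: bond orders are Wiberg bond orders in the IAO basis and charges are IAO charges, at B3LYP-D3(BJ)/def2-SVP. The breaking pair stands at C2-N8 with a bond order of 0.55 at the transition state and N6-C1 with a bond order of 0.57. The leaving pair has N8-N6 with a bond order of 2.35. In the ring, the optimised structure has C2-N4 with a bond order of 1.25, C1-N7 with a bond order of 1.28 and N7-N4 with a bond order of 1.55. C2-N8 has made 43% of its change in bond order, and N6-C1 has made 41% of its change in bond order. Across the pair, the two breaking bonds have made 42% of their change in bond order on average. The step shows a synchronicity of 0.99 at the transition state. Along the path C2-N8 and N6-C1 change together, and the path runs in one stage. The blind forecast that the transition state would be early does not hold: this is a central transition state.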